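`Cl[C:4]([CH:5]=[C:1]=[O:9])=[O:3].Fc1cccc([CH:2]=[O:7])c1>>Fc1cccc([C@@H:2]2[O:3][C:4](Cl)=[CH:5][C:1](=[O:9])[O:7]2)c1`

`Cl[C:4]([CH:5]=[C:1]=[O:9])=[O:3].C1COC([CH:2]=[O:7])O1>>Cl[C:4]1=[CH:5][C:1](=[O:9])[O:7][C@@H:2](C2OCCO2)[O:3]1`

The two reactions drawn here belong to one class: read from left to right, each is a [4+2] cycloaddition of an alpha-oxoketene with a carbonyl compound to a 1,3-dioxin-4-one.

In the 3-fluorophenyl member and the 1,3-dioxolan-2-yl member alike, one partner stays the same: a chain of three carbons. At one end, C4 is the carbon of an acid chloride, carrying chlorine and a double bond to O3. In the middle stands C5, with one hydrogen. At the other end, C1 is the ketene carbon, double-bonded to C5 and to O9. The other partner in each member is an aldehyde, with C2 double-bonded to O7 and carrying one hydrogen.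

Two bonds form in both reactions: O3-C2 and C1-O7. No bond breaks as drawn. C4-C5 rises to a double bond. O3-C4 drops to a single bond, C5-C1 drops to a single bond, and C2-O7 drops to a single bond.

One group differs, and it stands directly on C2, the aldehyde carbon, an atom that gains a bond. In the 3-fluorophenyl member, that group is a benzene ring whose fluorine stands meta to the ring carbon bonded to C2. The 1,3-dioxolan-2-yl group is a saturated ring of five atoms, three carbons and two oxygens, attached through the carbon between the two oxygens.

Each product is a six-membered ring. It runs C2, O3, C4, C5, C1, O7, with chlorine on C4, O9 on C1, and the varied group and one hydrogen on C2.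

Each structure is the one optimised at B3LYP-D3(BJ)/def2-SVP, whatever the level of its energy; both members' barriers are counted from the separated molecules; no lower barrier is named where the two lie within 1.0 kcal/mol; the barriers are given in electronic energy, in the gas phase.

The 3-fluorophenyl member's barrier stands at 5.7 kcal/mol and the 1,3-dioxolan-2-yl member's at 4.2 kcal/mol at M06-2X/def2-TZVP; the gap is 1.5 kcal/mol, and the lower barrier is the 1,3-dioxolan-2-yl member's.

For the 3-fluorophenyl member the barrier at ωB97M-V/def2-TZVP is 4.7 kcal/mol, for the 1,3-dioxolan-2-yl member it is 3.3 kcal/mol: the 1,3-dioxolan-2-yl member has the lower barrier, by 1.4 kcal/mol.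

With the change of level the 3-fluorophenyl member's barrier moves by -1.0 kcal/mol and the 1,3-dioxolan-2-yl member's by -0.9 kcal/mol; with its sign, as the 1,3-dioxolan-2-yl member's barrier less the 3-fluorophenyl member's, the gap reads -1.5 kcal/mol and then -1.4 kcal/mol: a move of 0.1 kcal/mol.

With 628 pairs of 377 reactions of this class counted, a single barrier moves by a median of 1.3 kcal/mol, the gap of a pair by a median of 0.3 kcal/mol, signs left aside; eight of ten gaps stay within 0.6 kcal/mol; counted over the 302 pairs whose gap is called at M06-2X/def2-TZVP: the same order at ωB97M-V/def2-TZVP in 245, the other order in none, too close to call in 57; the count takes in this pair too.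

If a further pair of this class is in question, the gap at ωB97M-V/def2-TZVP is estimated as the gap at M06-2X/def2-TZVP, plus or minus 0.6 kcal/mol in eight cases of ten; the barriers themselves move at least twice as far: 1.3 kcal/mol in the median against 0.3 kcal/mol; these numbers leave aside how near either level comes to the truth.

With 0.1 kcal/mol, the move of this pair's gap lies within the allowance of 0.6 kcal/mol; and the order stands: the lower barrier is the 1,3-dioxolan-2-yl member's at M06-2X/def2-TZVP and at ωB97M-V/def2-TZVP.

How often such an estimate holds was counted on some computed cases of the class; for further cases it may hold less often.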